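`Brc1ccc([S@:5]([S:4][CH3:2])=[O:7])cc1>>[CH2:2]=[S:4].Brc1ccc([S:5][OH:7])cc1` and `c1ccc([S@:5]([S:4][CH3:2])=[O:7])nc1>>[CH2:2]=[S:4].c1ccc([S:5][OH:7])nc1`.

Taken from left to right as drawn, the one reaction is a syn elimination of a thiosulfinate over five centres, giving a thiocarbonyl compound and a sulfenic acid and so is the other.

Same in both: the five named atoms H2, C2, S4, S5 and O7, and the thiocarbonyl compound on the right-hand side. On the left stands one molecule, a thiosulfinate: a methyl group, with C2 as its carbon and H2 as one of its hydrogens, is bonded to S4; S4 is bonded to S5; S5 carries O7 and the ring. On the right stand two molecules: the thiocarbonyl compound, made of C2 and S4, and a sulfenic acid, with the ring and O7 on S5 and the former H2 on O7. One bond is new on the right: H2-O7 forms. Two are gone: H2-C2 breaks and S4-S5 breaks. C2-S4 rises to a double bond. S5-O7 drops to a single bond. The one change from member to member is the group on S5. In the 4-bromophenyl member it is a benzene ring with bromine para to the carbon bonded to S5; in the 2-pyridyl member it is a pyridine ring with its nitrogen next to that carbon. On both sides of each reaction this group stands directly on S5, an atom whose bonds change.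

A reaction energy is, for both members, the difference between the separate, relaxed molecules of the two sides, left-hand side subtracted from right-hand side; neither the kind of energy nor the level changes: each number is an electronic reaction energy at B3LYP-D3(BJ)/def2-SVP; a difference of 1.0 kcal/mol or less is too close to call; above that, the lower reaction energy is the more negative or less positive one; in the solvent model no structure is relaxed again: reactants and products stand as optimised in the gas phase.

In the gas phase, 20.7 kcal/mol is computed as the reaction energy of the 4-bromophenyl member, 16.9 kcal/mol as that of the 2-pyridyl member: a difference of 3.8 kcal/mol, and the 2-pyridyl member lies lower.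

The reaction energies in a conductor-like polarizable continuum model of toluene are 19.5 kcal/mol (the 4-bromophenyl member) and 16.7 kcal/mol (the 2-pyridyl member); the difference comes to 2.8 kcal/mol, and the lower value belongs to the 2-pyridyl member.

The 2-pyridyl member's reaction energy less the 4-bromophenyl member's equals the energy of an exchange on paper, in which the 2-pyridyl member's reaction runs forwards and the 4-bromophenyl member's backwards.

The 4-bromophenyl member's reaction energy shifts by -1.2 kcal/mol between the gas phase and the conductor-like model of toluene; the 2-pyridyl member's shifts by -0.2 kcal/mol; with its sign, the difference is -3.8 kcal/mol before and -2.8 kcal/mol after the change, 1.0 kcal/mol apart.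

For this class the count runs over 64 pairs, which draw on 51 reactions: the median shift of a reaction energy is 1.2 kcal/mol in size, the median change of a difference 0.2 kcal/mol; eight in ten differences change by 0.7 kcal/mol or less; ranking is possible in the gas phase for 52 pairs: in the conductor-like model of toluene the ranking comes out the same in 49, opposite in none, too close to call in 3; this pair is part of that count.

In the case of one more pair from this class, take the difference in the conductor-like model of toluene to be its value in the gas phase: within 0.7 kcal/mol of that value eight times out of ten; the ranking is kept in 49 of 52 ranked pairs; for a single reaction energy the median shift is 1.2 kcal/mol, two times the difference's 0.2 kcal/mol or more; agreement between the two settings is counted; the accuracy of the continuum model is a separate matter.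

For this pair the rule is off by 1.0 kcal/mol, a miss outside the 0.7 kcal/mol that covers eight pairs in ten; and the 2-pyridyl member keeps the lower reaction energy from the gas phase to the conductor-like model of toluene.

How often such an estimate holds was counted on some computed cases of the class; for further cases it may hold less often.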